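`C/[N+:2]([CH2-:8])=[CH:6]/[C:1](C)=O.CO[CH:4]=[CH2:3]>>CO[C@H:4]1[CH2:8][N:2](C)[C@H:6]([C:1](C)=O)[CH2:3]1`

`C/[N+:2]([CH2-:8])=[CH:6]/C.CO[CH:4]=[CH2:3]>>CO[C@@H:4]1[CH2:8][N:2](C)[C@@H:6](C)[CH2:3]1`

As drawn, from left to right, either reaction is a 1,3-dipolar cycloaddition of an azomethine ylide to an alkene.

The single change between the two structures is the group on C6: the acetyl member carries an acetyl group there, joined through its carbonyl carbon C1, and the methyl member carries a plain methyl group. Everything else is shared. Each ylide is a chain of three atoms, C8, N2 and C6. N2 bears a methyl group and the positive charge, C8 is a methylene end with the negative charge, and C6, double-bonded to N2, carries one hydrogen and the varied group. The partner in both reactions is the same alkene, methyl vinyl ether, with its methoxy group on C4 and a bare methylene end at C3. Two bonds form: C6-C3 and C8-C4. The C3-C4 double bond drops to a single bond, and the C6-N2 double bond of the drawing drops to a single bond as well. No bond breaks as drawn. The varied group sits directly on C6, an atom that gains a bond. Each product is a neutral pyrrolidine, a five-membered ring of N2, C6, C3, C4 and C8, with a methyl group on N2, the methoxy group on C4, and on C6 the group of its member.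

Electronic energy and the gas phase apply to every barrier here; two barriers that lie 1.0 kcal/mol or less apart count as too close to call; each structure is the one optimised at B3LYP-D3(BJ)/def2-SVP, whatever the level of its energy; for either member a barrier is the height above the separated molecules. The acetyl member comes to a barrier of 10.6 kcal/mol at M06-2X/def2-TZVP, the methyl member to one of 5.8 kcal/mol: the methyl member has the lower barrier, by 4.8 kcal/mol. At ωB97M-V/def2-TZVP, the acetyl member has a barrier of 10.2 kcal/mol and the methyl member one of 5.5 kcal/mol; the methyl member's is the lower by 4.7 kcal/mol. The change from M06-2X/def2-TZVP to ωB97M-V/def2-TZVP moves the acetyl member's barrier by -0.4 kcal/mol and the methyl member's by -0.3 kcal/mol; with its sign, as the methyl member's barrier less the acetyl member's, the gap reads -4.8 kcal/mol and then -4.7 kcal/mol: a move of 0.1 kcal/mol. For the 93 pairs counted in this class, which 110 reactions make up, a single barrier moves by a median of 0.2 kcal/mol, the gap of a pair by a median of 0.2 kcal/mol, signs left aside; eight of ten gaps stay within 0.4 kcal/mol; the order that is called at M06-2X/def2-TZVP, in 60 pairs, stands at ωB97M-V/def2-TZVP in 56, is turned round in none and is too close to call in 4; this pair is among those counted. For a further pair of this class, carry the gap over from M06-2X/def2-TZVP to ωB97M-V/def2-TZVP unchanged and allow 0.4 kcal/mol, which covers eight cases of ten; a single barrier moves no further here than a gap: 0.2 kcal/mol in the median against 0.2 kcal/mol; how true either level is lies outside these numbers. Here the gap moves by 0.1 kcal/mol, which is within the allowance of 0.4 kcal/mol; the pair's order holds: the methyl member has the lower barrier at M06-2X/def2-TZVP and at ωB97M-V/def2-TZVP.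

How often such an estimate holds was counted on some computed cases of the class; for further cases it may hold less often.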